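`FC(F)(F)[C:5]([CH:6]=[CH2:4])=[CH2:3].C/[CH:7]=[CH:9]/[N+](=O)[O-]`

One position varies, and I start there. It is C5, an inner carbon of the diene. Five groups are tried on it: trifluoromethyl, methyl, chloro, fluoro, cyano. The other molecule stays the same in all five, `C/C=C/[N+](=O)[O-]`, an alkene whose two doubly bonded carbons carry a methyl group and a nitro group, one each.

I write one member out in full to fix the labels. For the trifluoromethyl member the reaction is `FC(F)(F)[C:5]([CH:6]=[CH2:4])=[CH2:3].C/[CH:7]=[CH:9]/[N+](=O)[O-]>>C[C@H:7]1[CH2:4][CH:6]=[C:5](C(F)(F)F)[CH2:3][C@@H:9]1[N+](=O)[O-]`. The diene is `FC(F)(F)[C:5]([CH:6]=[CH2:4])=[CH2:3]`. I read its chain as C4, C6, C5, C3. C4 and C3 are the two terminal methylene carbons. C6 bears a hydrogen. C5 bears the group that varies.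

Now the alkene, `C/[CH:7]=[CH:9]/[N+](=O)[O-]`. C7 carries the methyl group. C9 carries the nitro group.

What has to happen? I commit to the bonds. C4-C7 forms. C3-C9 forms. C6-C5 rises to a double bond. C4-C6 drops to a single bond. C5-C3 drops to a single bond. C7-C9 drops to a single bond. The reacting atoms form a ring of six atoms at the transition state. The product is a cyclohexene, `C[C@H]1CC=C(C(F)(F)F)C[C@@H]1[N+](=O)[O-]` for this member.

Where does the varied group sit relative to the two new bonds? C5 is bonded directly to C3. C3 is the diene carbon that meets C9, the carbon with the nitro group. C4 is two bonds away from C5, through C6. C4 meets C7, the carbon with the methyl group. I keep that in mind: the group is next door to one new bond and one atom removed from the other one.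

The other dienes differ only at that place. They are `[CH2:4]=[CH:6][C:5](=[CH2:3])C`, `[CH2:4]=[CH:6][C:5](=[CH2:3])Cl`, `[CH2:4]=[CH:6][C:5](=[CH2:3])F` and `[CH2:4]=[CH:6][C:5](=[CH2:3])C#N`. How can I group them as drawn? By the atom attached to C5. Carbon is attached in three members: trifluoromethyl, methyl, cyano. A halogen is attached in two: chloro and fluoro. Among the carbon groups, one carbon holds three fluorines, one holds three hydrogens, one holds a triple bond to nitrogen.

Now I need energies. A word on the convention: what follows is electronic energy at ωB97M-V/def2-TZVP on geometries from B3LYP-D3(BJ)/def2-SVP in the gas phase wherever nothing else is named, with each barrier counted from the separated molecules.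

How high is the climb, and how does it change from member to member? I go through neighbours. To begin, the barrier in electronic energy above the separated molecules at ωB97M-V/def2-TZVP//B3LYP-D3(BJ)/def2-SVP in the gas phase for the methyl member, 18.6 kcal/mol, is higher than that for the trifluoromethyl member, 15.8 kcal/mol. Next I swap the methyl group for chlorine, and the barrier in electronic energy above the separated molecules at ωB97M-V/def2-TZVP//B3LYP-D3(BJ)/def2-SVP in the gas phase for the methyl member, 18.6 kcal/mol, and that for the chloro member, 18.0 kcal/mol, are about the same. Then halogen against halogen: the barrier in electronic energy above the separated molecules at ωB97M-V/def2-TZVP//B3LYP-D3(BJ)/def2-SVP in the gas phase for the fluoro member, 19.5 kcal/mol, is higher than that for the chloro member, 18.0 kcal/mol. Then on to the cyano group: the barrier in electronic energy above the separated molecules at ωB97M-V/def2-TZVP//B3LYP-D3(BJ)/def2-SVP in the gas phase for the cyano member, 17.3 kcal/mol, is lower than that for the fluoro member, 19.5 kcal/mol. Over the five members the calculation leaves a range of 3.7 kcal/mol between the lowest and the highest value of the barrier in electronic energy above the separated molecules at ωB97M-V/def2-TZVP//B3LYP-D3(BJ)/def2-SVP in the gas phase in the series.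

Where on the way from reactants to product does the saddle point lie? For that I need bond orders, and the bond orders are of Wiberg's kind, in the IAO basis, at B3LYP-D3(BJ)/def2-SVP. By that count, the transition state is early in all five members. For the trifluoromethyl member, on average the two forming bonds stand at 34% of their change in bond order at the transition state of the trifluoromethyl member.

Next question. How long are the two new bonds at the saddle point, member by member? I take them in the same sequence. In the trifluoromethyl member, C4-C7 at the transition state of the trifluoromethyl member, 2.18 Å, is shorter than C3-C9, 2.33 Å. With methyl on C5, C4-C7 at the transition state of the methyl member, 2.12 Å, is shorter than C3-C9, 2.39 Å. With chlorine there, C3-C9 at the transition state of the chloro member, 2.35 Å, is longer than C4-C7, 2.15 Å. With fluorine, C4-C7 at the transition state of the fluoro member, 2.12 Å, is shorter than C3-C9, 2.38 Å. With the cyano group, C3-C9 at the transition state of the cyano member, 2.31 Å, is longer than C4-C7, 2.22 Å.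

The cyano member has one thing of its own. In bond-order terms, C4-C7 and C3-C9 are about equally far along at the transition state of the cyano member. Its optimised saddle point also has a synchronicity of 0.94 at the transition state of the cyano member. The methyl member, for contrast, has a synchronicity of 0.80 at the transition state of the methyl member.

Now I have ten lengths and five barriers side by side. I ask about one bond at a time. I begin with the bond remote from the varied group. Does the C4-C7 distance go along with the barrier?

Among the five members, in four of the five pairs that differ in both, the lower barrier in electronic energy above the separated molecules at ωB97M-V/def2-TZVP//B3LYP-D3(BJ)/def2-SVP in the gas phase goes with the longer C4-C7 distance at the transition state, in the other one with the shorter; in two further pairs the barrier differs though that distance does not.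

Now the bond that starts at C3, the neighbour of C5. Does the C3-C9 distance go along with the barrier?

Among the five members, in every pair that differs in both, the lower barrier in electronic energy above the separated molecules at ωB97M-V/def2-TZVP//B3LYP-D3(BJ)/def2-SVP in the gas phase goes with the shorter C3-C9 distance at the transition state; in three further pairs the barrier differs though that distance does not.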